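How far have the new bonds come at the saddle point of this step, and how high does that point stand? The reaction as drawn is `CC[N:6]=[N+:1]=[N-:7].C[C:5](C1CCC1)=[CH2:3]>>CC[N:6]1[N:1]=[N:7][CH2:3][C@@:5]1(C)C1CCC1`. As drawn, from left to right, this step is a 1,3-dipolar cycloaddition of an azide to an alkene. Of the two molecules, partner A is `CC[N:6]=[N+:1]=[N-:7]`, which bears N1, N6 and N7, and partner B is `[CH2:3]=[C:5](C)C1CCC1`, which bears C3 and C5. N6 carries the ethyl group, N7 is the terminal atom of the nitrogen chain, and N1 stands between them. C5 carries a methyl group and a cyclobutyl ring, whereas C3 is a methylene end bearing only hydrogens. The drawing asks for two bonds to form, N6-C5 and N7-C3, so a ring of five atoms closes: N6, N1, N7, C3 and C5. N6-N1 drops to a single bond, and C5-C3 drops to a single bond. The drawing settles which bonds change and leaves open how far each has changed at the saddle point, which way charge moves between the partners, and what it costs to bend each of them.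

How does the saddle point treat the two ends of the alkene? The optimised structure has N6-C5 at 2.20 Å and N7-C3 at 2.11 Å at the transition state. What motion carries the system across this point? The calculation finds a single imaginary frequency of 350i cm-1, and N7-C3 makes up 67% of the stretching of the two forming bonds in the imaginary mode.

How far has each bond travelled? Here by bond order is meant the Wiberg bond order in the IAO basis, by charge the IAO charge, at B3LYP-D3(BJ)/def2-SVP. The two forming bonds stand at an N6-C5 bond order of 0.28 at the transition state and an N7-C3 bond order of 0.39. The two drawn double bonds that are to become single show an N6-N1 bond order of 1.44 and a C5-C3 bond order of 1.51. N1-N7 is drawn double on both sides of the arrow, and the saddle point has an N1-N7 bond order of 2.04. Measured against the whole path, the two forming bonds have made 34% of their change in bond order on average. The saddle point is early. Along the path the bonds change in one stage.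

Which partner gives electrons? Of the two frontier pairings, the gap from the HOMO of partner B to the LUMO of partner A at B3LYP-D3(BJ)/def2-SVP, 5.9 eV, is smaller than the gap from the HOMO of partner A to the LUMO of partner B at B3LYP-D3(BJ)/def2-SVP, 7.5 eV. At the saddle point itself, partner B has given up 0.09 e of charge at the transition state.

What does the bending cost? For the energies, unless the sentence names something else, read every energy as electronic energy at PBE0-D3(BJ)/def2-SVP on geometries from B3LYP-D3(BJ)/def2-SVP in the gas phase and every barrier as measured from the complex of the two partners. The electronic distortion energy of partner A at B3LYP-D3(BJ)/def2-SVP in the gas phase, 21.9 kcal/mol, is larger than that of partner B, 8.6 kcal/mol. Once the partners are bent into shape, the calculation arrives at an electronic interaction energy of -16.8 kcal/mol between the two distorted partners at the transition state at B3LYP-D3(BJ)/def2-SVP in the gas phase.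

How high, then, is the saddle point? The step has a barrier of 18.1 kcal/mol above the complex of the two partners, in electronic energy at PBE0-D3(BJ)/def2-SVP//B3LYP-D3(BJ)/def2-SVP in the gas phase. And where does the step end? The ring closes with a reaction energy that comes to -30.8 kcal/mol between the minima at the two ends of the path, in electronic energy at PBE0-D3(BJ)/def2-SVP//B3LYP-D3(BJ)/def2-SVP in the gas phase. On the same geometries the more reliable ωB97M-V/def2-TZVP gives this step a barrier of 24.2 kcal/mol and a reaction energy of -26.4 kcal/mol.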